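`CC[C:1](=O)[O:7]/[CH:5]=[N:8]/C1CC1`

Note to self, reading the drawing before anything else. C1 is a carbonyl carbon with an ethyl group on it, and its third neighbour is O7. O7 links on to C5, which carries one hydrogen and a double bond to N8. N8 bears a cyclopropyl ring.

The reaction as drawn: `CC[C:1](=O)[O:7]/[CH:5]=[N:8]/C1CC1>>CC[C:1](=O)[N:8](C1CC1)[CH:5]=[O:7]`.

Reading across, N8-C1 forms and O7-C1 breaks. C5-O7 rises to a double bond and C5-N8 drops to a single bond. So C1 moves from O7 to N8, and C5 ends as a formyl carbon.

The step drawn here, read from left to right, is a Mumm rearrangement.

The forecaster pictured a single concerted shift of C1 from O7 to N8. It reasoned that bringing the lone pair of N8 over to C1 would cost energy. The forecaster argued that charge building on O7 would spread into the forming formyl group and give back part of that cost. The forecaster concluded that this help would only partly offset the cost. The forecaster reasoned that the step should run downhill. It argued that the lone pair of N8, shared by two carbonyl groups, should be worth more than what the ester offers. It also reasoned that two carbonyl groups should beat one carbonyl group plus an imine.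

Convention for everything below: the setting, unless another is named: electronic energy, ωB97M-V/def2-TZVP//B3LYP-D3(BJ)/def2-SVP, the gas phase, with a barrier measured from the reactant at its lowest located minimum.

The calculation arrives at a barrier of 27.0 kcal/mol at ωB97M-V/def2-TZVP//B3LYP-D3(BJ)/def2-SVP in the gas phase, in electronic energy, above the reactant at its lowest located minimum. On the height of the saddle point, the blind forecast of 33.0 kcal/mol for the barrier in electronic energy above the reactant at its lowest located minimum at ωB97M-V/def2-TZVP//B3LYP-D3(BJ)/def2-SVP in the gas phase was 6.0 kcal/mol too high.

The count can also start somewhere else, at the minimum at the reactant end of the path. Counted from that point, the step has a barrier of 21.8 kcal/mol at ωB97M-V/def2-TZVP//B3LYP-D3(BJ)/def2-SVP in the gas phase, in electronic energy, above the minimum at the reactant end of the path.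

Now keep the geometries and change the level. The barrier in electronic energy above the reactant at its lowest located minimum in the gas phase, always with the saddle point and the minima on both sides as optimised at B3LYP-D3(BJ)/def2-SVP, comes to 25.4 kcal/mol at B3LYP-D3(BJ)/def2-SVP, 30.5 kcal/mol at M06-2X/6-31G(d), 29.9 kcal/mol at M06-2X/def2-TZVP, 26.9 kcal/mol at ωB97X-D/def2-TZVP and 27.0 kcal/mol at ωB97M-V/def2-TZVP.

Next, the shifts one at a time. With B3LYP-D3(BJ)/def2-SVP as the reference, M06-2X/6-31G(d)//B3LYP-D3(BJ)/def2-SVP gives a barrier, counted from the reactant at its lowest located minimum, that is 5.1 kcal/mol higher, in electronic energy in the gas phase. Moving to the other M06-2X entry, with B3LYP-D3(BJ)/def2-SVP as the reference, M06-2X/def2-TZVP//B3LYP-D3(BJ)/def2-SVP gives a barrier, counted from the reactant at its lowest located minimum, that is 4.5 kcal/mol higher, in electronic energy in the gas phase. The third comparison is with ωB97X-D: with B3LYP-D3(BJ)/def2-SVP as the reference, ωB97X-D/def2-TZVP//B3LYP-D3(BJ)/def2-SVP gives a barrier, counted from the reactant at its lowest located minimum, that is 1.5 kcal/mol higher, in electronic energy in the gas phase.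

Last, where the step leads.

The step has a reaction energy of -12.2 kcal/mol at ωB97M-V/def2-TZVP//B3LYP-D3(BJ)/def2-SVP in the gas phase, in electronic energy, between the minima at the two ends of the path.

It also has a reaction energy of -12.3 kcal/mol at ωB97M-V/def2-TZVP//B3LYP-D3(BJ)/def2-SVP in the gas phase, in electronic energy, between the reactant and the product, each at its lowest located minimum.

The geometry's own level gives a reaction energy of -14.0 kcal/mol at B3LYP-D3(BJ)/def2-SVP in the gas phase, in electronic energy, between the minima at the two ends of the path.

The blind forecast of -18.0 kcal/mol for the reaction energy in electronic energy between the reactant and the product, each at its lowest located minimum at ωB97M-V/def2-TZVP//B3LYP-D3(BJ)/def2-SVP in the gas phase was 5.7 kcal/mol too low.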